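Start with what sits around the reacting atoms in `O=C[C@@H]1[C@H](Cl)[C@H:9]2[C:3](=O)[O:1][C@@H:7]1[CH:8]=[CH:5]2>>O=[C:3]=[O:1].O=C[C@@H]1[C@H](Cl)[CH:9]=[CH:5][CH:8]=[CH:7]1`. C9 and C7 each carry one hydrogen. The carbon next to C9 bears a chlorine, the carbon next to C7 bears a formyl group, and those two substituted carbons are bonded to each other. C3 is a carbonyl carbon, bonded to C9 on one side and to the ring oxygen O1 on the other, and O1 runs on to C7. A second link between C9 and C7 goes through C5 and C8, which share a double bond. In this step C9-C3 breaks and C7-O1 breaks, which releases C3 with its two oxygens as carbon dioxide, where O1-C3 rises to a double bond. On the carbon side, C9-C5 rises to a double bond, C8-C7 rises to a double bond, and C5-C8 drops to a single bond. C9 and C7 are now alkene carbons, the two ends of a diene. That diene lies in a six-membered ring of carbons alone.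

This reaction's class has a card (the numbers of one class's reactions, counted together), which rests on 42 reactions of our own computing; each is, as drawn, a retro-Diels-Alder loss of carbon dioxide from the bicyclic adduct of a 2-pyrone and an alkene; all of them start from the adduct of a 2-pyrone and a 1,2-disubstituted alkene. A barrier counts from the minimum at the reactant end of the path; all energies are electronic, at ωB97M-V/def2-TZVP//B3LYP-D3(BJ)/def2-SVP in the gas phase. 38.3 kcal/mol is the card's median barrier, and 35.5 kcal/mol to 39.2 kcal/mol holds eight of ten of its barriers. The card's test on itself: each member is left out in turn and given the median of the others; the mean absolute error is 1.2 kcal/mol, and 76% of the estimates lie within two kcal/mol. Estimated from the other members alone, this reaction's barrier is 38.3 kcal/mol. The calculation on this reaction itself puts the barrier at 38.9 kcal/mol. That lies inside the span of the card's middle eight tenths. The estimate came out 0.6 kcal/mol too low, a miss smaller than the card's mean error of 1.2 kcal/mol. At the saddle point, for C9-C3 the card's middle eight tenths run from 1.77 Å to 1.89 Å, the card's estimate is 1.79 Å, the calculated length 1.80 Å; for C7-O1 the card's middle eight tenths run from 2.08 Å to 2.22 Å, the card's estimate is 2.18 Å, the calculated length 2.17 Å.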